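In the reaction `FC(F)(F)c1cccc([C:1]([CH:3]=[C:2]=[O:6])=[O:8])c1.C[C:5]#[C:9]C>>C[c:5]1[o:8][c:1](-c2cccc(C(F)(F)F)c2)[cH:3][c:2](=[O:6])[c:9]1C`, which bonds change, how high is the barrier in two kinds of calculation, and what does that say for a next step of the same class?

The bonds to be made are O8-C5 and C2-C9; the other changes fall on bonds already present, C1-C3, O8-C1, C3-C2 and C5-C9. The step drawn here, read from left to right, is a [4+2] cycloaddition of an alpha-oxoketene with an alkyne to a 4H-pyran-4-one.

The first reactant is the alpha-oxoketene `[O:6]=[C:2]=[CH:3][C:1](=[O:8])c1cccc(C(F)(F)F)c1`. C1 is its ketone carbon: it carries O8 by a double bond, a phenyl ring and C3. That phenyl ring bears a trifluoromethyl group meta to C1. C3 carries one hydrogen and is double-bonded to C2, and C2 is double-bonded to O6, which completes the ketene unit. The second reactant is the alkyne `C[C:5]#[C:9]C`, with a triple bond C5-C9 and one methyl group on each of these two carbons.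

The atoms O8, C1, C3 and C2 form a chain in the first reactant, and its two ends, O8 and C2, are the atoms that take up the alkyne. O8 bonds to C5, and C2 bonds to C9. Within the chain, O8-C1 drops to a single bond, C1-C3 rises to a double bond, and C3-C2 drops to a single bond. C5-C9 drops to a double bond. No bond is broken outright, and no atom leaves.

The product `C[c:5]1[o:8][c:1](-c2cccc(C(F)(F)F)c2)[cH:3][c:2](=[O:6])[c:9]1C` holds a new six-membered ring of O8, C1, C3, C2, C9 and C5, with O8 as its one ring oxygen. C2 now bears O6 as the ketone oxygen of that ring, C1 bears the substituted phenyl ring, C3 its hydrogen, and C5 and C9 one methyl group each.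

Counted from the separated molecules: electronic energies, gas phase, geometries from B3LYP-D3(BJ)/def2-SVP throughout. At B3LYP/def2-SVP this step's barrier is 19.8 kcal/mol, at B3LYP-D3(BJ)/def2-SVP 13.0 kcal/mol: a move by -6.8 kcal/mol. In its class, 127 steps computed alike, the same change comes to -6.0 kcal/mol in the median and to between -6.9 kcal/mol and -5.2 kcal/mol in eight of ten: this step lies inside that span. Add the class's median to a barrier at B3LYP/def2-SVP: in eight of ten or more of these steps the sum lay within 0.9 kcal/mol of the barrier at B3LYP-D3(BJ)/def2-SVP; on a next step of the class allow for as much. For this step too the sum came within the allowance: 13.8 kcal/mol, 0.8 kcal/mol from its barrier at B3LYP-D3(BJ)/def2-SVP; without the median added the miss is 6.8 kcal/mol; this step is itself among the 127 steps counted. This step's barrier is better taken from ωB97M-V/def2-TZVP, which on the same geometries gives 20.4 kcal/mol.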